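Let us start with what the forecaster had in front of it: the two drawn reactants, the two drawn products, the list of bonds that change, and the method to be used. It had no energy, no length and no bond order from any calculation. We put the same drawing on the board. Partner A is `[CH3:3][CH2:1][O:10]C`, which bears C1, C3, H3 and O10, and partner B is `[CH:7]#[C:5][N:9]=[CH2:8]`, which bears C5, C7, C8 and N9. The whole change reads `[CH:7]#[C:5][N:9]=[CH2:8].C[O:10][CH2:1][CH3:3]>>[CH2:3]=[CH2:1].C[O:10][CH2:8][N:9]=[C:5]=[CH2:7]`.

From the drawing alone we can follow the atoms round. C3-H3 breaks and C1-O10 breaks, both in partner A. H3-C7 forms and O10-C8 forms, both onto partner B. What remains of the ethyl group leaves as `C=C`, and the methoxy group ends up on C8 in `C=C=NCOC`. The reacting atoms form a ring of eight atoms at the transition state.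

Now the forecaster's line of thought. The forecaster reasoned that the ring of reacting atoms is wider than in the familiar ene arrangement. It thought that nothing in the pair of molecules pushes the transfer along. In the forecaster's view C7 should accept a hydrogen poorly, H3 should be an ordinary hydrogen on carbon, and O10 should attack C8 only weakly. The forecaster argued that cutting a carbon-oxygen bond and a carbon-hydrogen bond in the same step should cost a great deal, and it expected a barrier above what pericyclic reactions usually show. On the geometry, the forecaster pictured the hydrogen roughly midway between its two carbons and somewhat toward the acceptor. It reasoned that the reorganisation of the heavy atoms would trail the hydrogen and would have to be advanced before the system could descend. The forecaster concluded that the transition state would be late.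

We turn to the optimised saddle point and begin with the hydrogen. On the side it leaves, we find C3-H3 measuring 1.10 Å at the reactant end of the path and then C3-H3 measuring 1.25 Å at the transition state. The forecast of 1.42 Å for C3-H3 is 0.17 Å longer than the calculated value. On the side it goes to, the structure has H3-C7 measuring 1.62 Å, against H3-C7 measuring 1.09 Å at the product end of the path. For this contact, the blind forecast of 1.38 Å for H3-C7 at the transition state is 0.24 Å shorter than the calculated value.

The heavy atoms come next, and for them we need a convention: the bond orders are of Wiberg's kind, in the IAO basis and the charges are IAO charges. Around the oxygen, O10-C8 has covered 78% of the way to its product bond order at the transition state, and C1-O10 has covered 59% of the way to its product bond order. For the hydrogen's two bonds, C3-H3 has covered 35% of the way to its product bond order, and H3-C7 has covered 28% of the way to its product bond order. The forecaster's guess that the heavy atoms would trail the hydrogen does not hold: by these bond orders, it is the hydrogen that trails. Over the whole set, the four forming and breaking bonds have made 50% of their change in bond order on average. Where that puts the saddle point along the path: the blind forecast that the transition state would be late does not hold: the saddle point is central.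

What is left on the board is the height of the climb. A word on bookkeeping: energies are given in electronic energy at B3LYP-D3(BJ)/def2-SVP in the gas phase, unless something else is named, and a barrier is counted from the complex of the two partners. The calculation gives a 52.9 kcal/mol barrier in electronic energy above the complex of the two partners at B3LYP-D3(BJ)/def2-SVP in the gas phase. Against that number, the blind forecast of 58.0 kcal/mol for the barrier in electronic energy above the complex of the two partners at B3LYP-D3(BJ)/def2-SVP in the gas phase lies 5.1 kcal/mol over the calculated value.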